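`C1COC([CH2:7][OH:1])O1.CC/[CH:5]=[N:6]/C>>C1COC([CH:7]=[O:1])O1.CC[CH2:5][NH:6]C`

`FC(F)[CH2:7][OH:1].CC/[CH:5]=[N:6]/C>>FC(F)[CH:7]=[O:1].CC[CH2:5][NH:6]C`

Read from left to right, both reactions drawn here are of one class: each is an uncatalysed transfer of two hydrogens from an alcohol to an imine.

Same in the 1,3-dioxolan-2-yl member and the difluoromethyl member: the imine, and the reacting end of the alcohol. The imine has a double bond between C5 and N6, with an ethyl group on C5 and a methyl group on N6. In the alcohol, C7 carries H7, a second hydrogen and O1, and O1 carries H1.

Bond changes, identical in both members. H7 passes from C7 to C5: H7-C7 breaks and H7-C5 forms. H1 passes from O1 to N6: O1-H1 breaks and H1-N6 forms. C7-O1 rises to a double bond, and C5-N6 drops to a single bond.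

The one thing changed is the group on C7. C7 is itself a reacting atom, so the group sits directly on an atom that loses a bond. In the 1,3-dioxolan-2-yl member, it is a cyclic acetal, joined to C7 through the ring carbon between the two oxygens. That ring has five atoms. In the difluoromethyl member, it is a single carbon carrying two fluorines and a hydrogen.

Products: an aldehyde at C7, with the changed group still attached, and one amine common to both members, a secondary amine with a propyl and a methyl group on N6.

The energies at both levels rest on the geometries optimised at B3LYP-D3(BJ)/def2-SVP; the barriers are given in electronic energy, in the gas phase; at 1.0 kcal/mol or less a gap counts as too close to call; either member's barrier starts from the separated molecules.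

For the 1,3-dioxolan-2-yl member the barrier at B3LYP-D3(BJ)/def2-SVP is 18.1 kcal/mol, for the difluoromethyl member it is 16.9 kcal/mol: the two lie 1.2 kcal/mol apart, and the difluoromethyl member has the lower barrier.

The barriers at B3LYP-D3(BJ)/def2-TZVP are 23.7 kcal/mol for the 1,3-dioxolan-2-yl member and 22.5 kcal/mol for the difluoromethyl member; between the two lies a gap of 1.2 kcal/mol, the difluoromethyl member being the lower.

The 1,3-dioxolan-2-yl member's barrier moves by +5.6 kcal/mol from B3LYP-D3(BJ)/def2-SVP to B3LYP-D3(BJ)/def2-TZVP, the difluoromethyl member's by +5.6 kcal/mol; the gap, the difluoromethyl member's barrier less the 1,3-dioxolan-2-yl member's, stays at -1.2 kcal/mol: unchanged to the tenth.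

Across 192 counted pairs of 189 reactions in this class, the same change of level moves a barrier by 5.8 kcal/mol in the median and a pair's gap by 0.3 kcal/mol, sizes without sign; eight of ten gaps move by 0.8 kcal/mol or less; where the gap is called at B3LYP-D3(BJ)/def2-SVP, in 103 pairs, the order holds at B3LYP-D3(BJ)/def2-TZVP in 87, turns in none and is too close to call in 16; the class's count takes in this pair too.

Where a further pair of the class comes in, the gap at B3LYP-D3(BJ)/def2-SVP stands for the gap at B3LYP-D3(BJ)/def2-TZVP, give or take 0.8 kcal/mol in eight cases of ten; against a gap's 0.3 kcal/mol, a barrier's own median move is 5.8 kcal/mol: twice as much or more; none of these numbers says how accurate either level is.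

Worked on this pair: a move of 0.0 kcal/mol, within the allowance of 0.8 kcal/mol; the pair's order holds: the difluoromethyl member has the lower barrier at B3LYP-D3(BJ)/def2-SVP and at B3LYP-D3(BJ)/def2-TZVP.

How often such an estimate holds was counted on some computed cases of the class; for further cases it may hold less often.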